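`C/[N:3]=[C:7](\C)[O:5][c:9]1ccccc1>>C[N:3]([C:7](C)=[O:5])[c:9]1ccccc1`

`CC(=O)c1cc[c:9]([O:5]/[C:7](C)=[N:3]/C)cc1>>CC(=O)c1cc[c:9]([N:3](C)[C:7](C)=[O:5])cc1`

The two reactions drawn here belong to one class: read from left to right, each is a Chapman rearrangement.

A single ring position separates the two structures: the ring carbon para to C9 bears a hydrogen atom in the hydrogen member and an acetyl group in the acetyl member. Each reactant is an aryl imidate. Its central carbon, C7, carries a methyl group and is joined by a double bond to N3, which bears a methyl group of its own, and by a single bond to O5. O5 links C7 to the ring through the ring carbon C9. In both reactions C9-N3 forms and C9-O5 breaks, while O5-C7 rises to a double bond and C7-N3 drops to a single bond. The changed group stands on none of the reacting atoms and on no atom next to one; it lies across the ring from C9, and no bond of the acetyl group forms or breaks. Each product is an isomer of its reactant and a tertiary amide, in which N3 carries the methyl group, the ring through C9, and C7, now a carbonyl carbon with O5. The product of the acetyl member keeps its acetyl group para to N3, where the product of the hydrogen member has a hydrogen atom.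

Every barrier below is computed at B3LYP-D3(BJ)/def2-SVP in the gas phase; each structure is optimised at B3LYP-D3(BJ)/def2-SVP, and the harmonic frequencies are computed on it at the same level; which barrier is the lower is said only for gaps over 1.0 kcal/mol; a barrier means, for both members, the height above the reactant at its lowest located minimum; a free energy here means 298.15 K and an ideal gas at 1 atm for every molecule.

In electronic energy one finds a barrier of 40.8 kcal/mol for the hydrogen member and of 37.1 kcal/mol for the acetyl member; between the two lies a gap of 3.7 kcal/mol, the acetyl member being the lower.

The barriers in free energy are 40.0 kcal/mol for the hydrogen member and 36.5 kcal/mol for the acetyl member; between the two lies a gap of 3.5 kcal/mol, the acetyl member being the lower.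

With the change of the kind of energy the hydrogen member's barrier moves by -0.8 kcal/mol and the acetyl member's by -0.6 kcal/mol; the gap, the acetyl member's barrier less the hydrogen member's, goes from -3.7 kcal/mol to -3.5 kcal/mol: a move of 0.2 kcal/mol.

Among 178 counted pairs that 132 reactions of the class form, a single barrier moves by a median of 1.0 kcal/mol, the gap of a pair by a median of 0.5 kcal/mol, signs left aside; eight of ten gaps stay within 0.9 kcal/mol; counted over the 99 pairs whose gap is called in electronic energy: the same order in free energy in 79, the other order in none, too close to call in 20; the count takes in this pair too.

If a further pair of this class is in question, the gap in free energy is estimated as the gap in electronic energy, plus or minus 0.9 kcal/mol in eight cases of ten; a single barrier is another matter: its median move, 1.0 kcal/mol, is at least twice the gap's, 0.5 kcal/mol; the 0.9 kcal/mol comes from the spread of the gaps' moves and says nothing of the error of the harmonic treatment.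

The gap of this pair moves by 0.2 kcal/mol, which lies within the 0.9 kcal/mol that covers eight cases of ten; the order of the two holds, with the acetyl member the lower in electronic energy as in free energy.

How often such an estimate holds was counted on some computed cases of the class; for further cases it may hold less often.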